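Which bonds change in `CC(=O)[C:7]1=[CH:4][C@H:6](c2ccccc2)[N:9]=[N:3][CH2:1]1>>CC(=O)[C:7](/[CH:4]=[CH:6]/c1ccccc1)=[CH2:1].[N:9]#[N:3]`, and where does the barrier of this step stand within its class?

In the drawing, C6 carries a phenyl group and one hydrogen, C4 carries one hydrogen, C1 is a methylene carbon, and C7, between C4 and C1, carries an acetyl group. As drawn, from left to right, this step is a retro-Diels-Alder loss of dinitrogen from a 3,6-dihydropyridazine to a diene.

The reactant `CC(=O)[C:7]1=[CH:4][C@H:6](c2ccccc2)[N:9]=[N:3][CH2:1]1` is a six-membered ring of the atoms C7, C4, C6, N9, N3 and C1, with C4 double-bonded to C7 and N3 double-bonded to N9. C6 is a stereocentre, drawn with one configuration. N9 has C6 as its carbon neighbour, and N3 has C1. Two bonds break, C6-N9 and C1-N3, and no bond forms between atoms that were apart in the reactant. The two nitrogens leave as one molecule, `[N:9]#[N:3]`, in which N3-N9 rises to a triple bond. The four remaining chain carbons make up the diene `[CH2:1]=[C:7](/[CH:4]=[CH:6]/c1ccccc1)C(C)=O`: C4-C7 drops to a single bond, while C6-C4 and C7-C1 each rise to a double bond. C1 and C6 are the two ends of this diene. Its C6-C4 double bond is drawn trans, and C6 has ceased to be a stereocentre.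

As its zero a barrier has the reactant at its lowest located minimum; nothing was optimised in a solvent model: the gas-phase geometries are kept, and the energy in such a model is computed on them as they are; all barriers rest on electronic energies from B3LYP-D3(BJ)/def2-SVP. This step's barrier stands at 4.8 kcal/mol in a conductor-like polarizable continuum model of acetonitrile and at 5.2 kcal/mol in the SMD (solvation model based on density) continuum model of acetonitrile: a change of +0.4 kcal/mol. In the class as counted, 345 steps, the barrier shifts by a median of +0.7 kcal/mol, in eight of ten steps by +0.5 kcal/mol to +0.9 kcal/mol; this step, itself counted, lies below that span. If a further step of this class is in question, to get the barrier in the SMD model of acetonitrile, add 0.7 kcal/mol to the one in the conductor-like model of acetonitrile, the margin being 0.2 kcal/mol, the farthest that the span runs from its median; no error of a continuum model is in that margin, only the spread of the shift. Taking this step as the case, 4.8 kcal/mol plus 0.7 kcal/mol is 5.5 kcal/mol, while the SMD model of acetonitrile gives 5.2 kcal/mol, a distance of 0.3 kcal/mol, outside the margin; without the 0.7 kcal/mol of the rule the gap is 0.4 kcal/mol.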